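Two bonds have to be made in `O=[C:1]=[C:6](Cl)Cl.CC(=O)N(C)C[C:7]#[CH:2]>>CC(=O)N(C)C[C:7]1=[CH:2][C:6](Cl)(Cl)[C:1]1=O`: C6-C2 and C1-C7. C1 is the carbonyl carbon of the ketene and C6 its carbon with the two chlorines; C7 is the inner alkyne carbon, which carries the methylene group leading to the amide nitrogen, and C2 is the terminal alkyne carbon with its hydrogen. C6-C1 drops to a single bond. C7-C2, triple in the alkyne, is double in the product. The product has a four-membered ring that holds the carbonyl group, the two chlorines on one carbon and the alkene.

The step drawn here, read from left to right, is a [2+2] cycloaddition of a ketene with an alkyne to a cyclobutenone.

One saddle point stands between these two ends, and several numbers can be attached to it. Which kind of energy is meant when its height is quoted? From which starting point is that height counted?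

Energies are given in electronic energy at ωB97M-V/def2-TZVP//B3LYP-D3(BJ)/def2-SVP in the gas phase and a barrier is counted from the separated molecules, unless something else is named. The saddle point then presents a barrier that comes to 17.3 kcal/mol in electronic energy above the separated molecules at ωB97M-V/def2-TZVP//B3LYP-D3(BJ)/def2-SVP in the gas phase. Each further kind of energy can be placed in turn. Next in the series comes a barrier that comes to 18.1 kcal/mol in electronic energy with zero-point energy above the separated molecules at ωB97M-V/def2-TZVP//B3LYP-D3(BJ)/def2-SVP in the gas phase. The series continues with a barrier that comes to 17.3 kcal/mol in enthalpy above the separated molecules at ωB97M-V/def2-TZVP//B3LYP-D3(BJ)/def2-SVP in the gas phase. How far does the height move once free energy is quoted? In the calculation the saddle point carries a barrier that comes to 32.1 kcal/mol in free energy (harmonic, 1 atm) above the separated molecules at ωB97M-V/def2-TZVP//B3LYP-D3(BJ)/def2-SVP in the gas phase. A separate treatment of the low modes yields a barrier that comes to 32.5 kcal/mol in free energy (low modes after Grimme, 1 atm) above the separated molecules at ωB97M-V/def2-TZVP//B3LYP-D3(BJ)/def2-SVP in the gas phase. A standard state fixes the concentration of each dissolved species to which a free energy refers. For that reference the saddle point comes out with a barrier that comes to 30.2 kcal/mol in free energy (harmonic, 1 M) above the separated molecules at ωB97M-V/def2-TZVP//B3LYP-D3(BJ)/def2-SVP in the gas phase. The low-mode treatment on the same reference yields a barrier that comes to 30.6 kcal/mol in free energy (low modes after Grimme, 1 M) above the separated molecules at ωB97M-V/def2-TZVP//B3LYP-D3(BJ)/def2-SVP in the gas phase.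

The calculation also places the saddle point at a barrier that comes to 23.1 kcal/mol in electronic energy above the complex of the two partners at ωB97M-V/def2-TZVP//B3LYP-D3(BJ)/def2-SVP in the gas phase. The free-energy counterpart is a barrier that comes to 27.0 kcal/mol in free energy (harmonic, 1 M) above the complex of the two partners at ωB97M-V/def2-TZVP//B3LYP-D3(BJ)/def2-SVP in the gas phase. As for the gap between the two zeros, counted from the complex of the two partners the barrier in electronic energy at B3LYP-D3(BJ)/def2-SVP in the gas phase is 9.2 kcal/mol higher than counted from the separated molecules. One caution: in a basis of this size each partner borrows the other's basis functions once the two are close, which lowers the complex and the transition state by a few kcal/mol against the separated molecules (basis-set superposition).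

What remains is where the step leads. The step ends with a reaction energy that comes to -51.6 kcal/mol in electronic energy between the minima at the two ends of the path at ωB97M-V/def2-TZVP//B3LYP-D3(BJ)/def2-SVP in the gas phase. The path also shows a reaction energy that comes to -50.6 kcal/mol in electronic energy between the minima at the two ends of the path at B3LYP-D3(BJ)/def2-SVP in the gas phase.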